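Study notes on one step, with the groups on the reacting atoms read straight off the drawing: `COC(=O)[CH:4]=[N+:2]=[N-:5].NC(=O)[CH:8]=[CH2:9]>>COC(=O)[C@H:4]1[N:2]=[N:5][CH2:9][C@H:8]1C(N)=O`. The step drawn here, read from left to right, is a 1,3-dipolar cycloaddition of a diazo compound to an alkene.

The left-hand molecule, `COC(=O)[CH:4]=[N+:2]=[N-:5]`, is methyl diazoacetate. Its C4 carries one hydrogen and the methyl ester group, with the ester carbonyl carbon bonded directly to C4, and C4 is double-bonded to N2 on its other side. N2 is the middle atom of the chain C4, N2, N5; it carries a formal positive charge and no substituent. N5 is the end of that chain, with a formal negative charge and nothing else attached. The right-hand molecule, `[CH2:9]=[CH:8]C(N)=O`, is acrylamide. Its double bond runs between C8 and C9. C8 carries one hydrogen and the primary amide group, attached through the amide carbonyl carbon. C9 is a plain methylene end with two hydrogens. Each molecule has one carbonyl group right next to a reacting carbon, and neither carbonyl group changes in this step.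

Two bonds form, both between the two molecules. C4-C8 forms, joining the carbon with the ester group to the carbon with the amide group. N5-C9 forms, joining the end nitrogen to the methylene end. C4-N2 drops to a single bond, and C8-C9 drops to a single bond. N2-N5 is drawn as a double bond on both sides of the arrow, with formal charges on the left side alone.

The product, `COC(=O)[C@H:4]1[N:2]=[N:5][CH2:9][C@H:8]1C(N)=O`, holds a new ring through C4, N2, N5, C9 and C8, uncharged as drawn, with the ester group on C4 and the amide group on the neighbouring C8, each of these two carbons a drawn stereocentre with one hydrogen.

Both barriers count from the separated molecules, at B3LYP-D3(BJ)/def2-SVP in the gas phase, with geometries and harmonic frequencies of that level; in this class two molecules meet at the saddle point. The energy that vibrations keep at absolute zero, the zero-point energy, differs between starting point and saddle point: that difference is added. This reaction's barrier: 10.1 kcal/mol in electronic energy, 12.1 kcal/mol with zero-point energy; the correction is +2.0 kcal/mol. 641 reactions counted for the class: a median correction of +1.6 kcal/mol, four in five between +1.2 kcal/mol and +2.0 kcal/mol. Among these reactions a correction of +1.6 kcal/mol brought the electronic barrier to the one with zero-point energy, within a margin of 0.4 kcal/mol, in at least four cases in five. This reaction's own sum, 11.7 kcal/mol, misses the computed 12.1 kcal/mol by 0.4 kcal/mol: inside the margin.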